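Here is the reaction on the board: `[BH3-:4][NH3+:1].Clc1ccccc1[CH:8]=[O:3]>>[BH2:4][NH2:1].Clc1ccccc1[CH2:8][OH:3]`. Start with what sits on the atoms that react, and leave the energies aside for now. On the left you have two molecules. The small one, `[BH3-:4][NH3+:1]`, is an amine borane: B4 and N1 are joined by a single bond, each of them carries three hydrogens, and neither bears a carbon group. The formal charges are drawn as well, a minus on B4 and a plus on N1. The other molecule, `Clc1ccccc1[CH:8]=[O:3]`, is an aldehyde. What does C8 carry? One hydrogen, a double bond to O3, and a benzene ring. O3 is bonded to C8 alone. The ring has six carbons, and a chlorine stands on the ring carbon next to the one that holds the aldehyde group, which puts it ortho to that group.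

The step drawn here, read from left to right, is a transfer of two hydrogens from an amine borane to a carbonyl group.

Which hydrogens travel? Of the three on N1, H1 is the one that moves, and it ends up on O3. Of the three on B4, H4 is the one that moves, and it ends up on C8. You can now write down the changes from the labels alone. H1-N1 breaks. B4-H4 breaks. H1-O3 forms. H4-C8 forms. That makes two bonds that break and two new ones, in the same step, and each hydrogen crosses to a different atom of the aldehyde group: the one from nitrogen goes to oxygen, the one from boron goes to carbon. C8-O3 drops to a single bond.

What stands on the right? The molecule `Clc1ccccc1[CH2:8][OH:3]` is the alcohol: C8 carries two hydrogens, the former H4 and the one it had from the start, along with the ring, and O3 carries the former H1. The other product, `[BH2:4][NH2:1]`, keeps B4 and N1 joined, with two hydrogens left on each, and it is drawn with the formal charges gone. The ring and its chlorine stand unchanged on both sides as drawn.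

How far a bond has come means the share that it has made of its change in Wiberg bond order between the path's two ends; energies are electronic, at B3LYP-D3(BJ)/def2-SVP, in the gas phase, counted from the complex of the two partners. This step's barrier is 11.4 kcal/mol and its reaction energy -15.2 kcal/mol. The saddle point in numbers: H1-O3 1.36 Å (bond order 0.30), H4-C8 1.41 Å (bond order 0.40), H1-N1 1.15 Å (bond order 0.60) and B4-H4 1.36 Å (bond order 0.52). 37%: so far, on the mean, the four forming and breaking bonds have come at the saddle point; over 97 steps of the class, computed alike, the median is 38%, and the middle eight tenths run from 35% to 41%: this step lies inside that span. Up to a reaction energy of -15.3 kcal/mol, their median, these steps make up the more downhill half, with saddle points at a median of 38%; the other half at 39%: within a point of each other: in this class the two halves do not part; this step is of the less downhill half. Three classes computed alike, in the order of their median reaction energies, each with that median and with the median of how far the bonds have come at its saddle points: 258 steps of the kind a 1,3-dipolar cycloaddition of an azomethine ylide to an alkene: -43.0 kcal/mol, 27%; this step's own class, 97 steps: -15.3 kcal/mol, 38%; 409 steps of the kind a retro-hetero-Diels-Alder loss of carbon dioxide from a 3,6-dihydro-2-pyranone to a diene: -0.4 kcal/mol, 53%. In this step's class the bonds have come within 3 points of the class's median in eight of ten or more of the steps: so much to allow for on a next step of the class.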